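Which bonds have to be made and broken in `CC(=O)[N-:3][N+:6](C)=[CH2:8].CO/[CH:4]=[CH:5]/C>>CO[C@@H:4]1[CH2:8][N:6](C)[N:3](C(C)=O)[C@H:5]1C`, and what barrier does the step have?

The step drawn here, read from left to right, is a 1,3-dipolar cycloaddition of an azomethine imine to an alkene.

Two bonds form: C8-C4 and N3-C5. None breaks outright. C8-N6 drops to a single bond, and C4-C5 drops to a single bond as well. In the azomethine imine `[CH2:8]=[N+:6](C)[N-:3]C(C)=O`, N3 bears the formal negative charge and an acetyl group, N6 bears the formal positive charge and a methyl group, and C8 is a methylene end doubly bonded to N6. The alkene `C/[CH:5]=[CH:4]/OC` is drawn trans: C4 bears a methoxy group and one hydrogen, and C5 bears a methyl group and one hydrogen. In the product `CO[C@@H:4]1[CH2:8][N:6](C)[N:3](C(C)=O)[C@H:5]1C`, the atoms C4, C8, N6, N3 and C5 make up a five-membered ring. Both formal charges are gone there, and C4 and C5 are drawn as stereocentres. The transition state has the endo shape, with the methyl group on C5 as the reference group.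

Every barrier here is an electronic energy at B3LYP-D3(BJ)/def2-SVP; every structure stays as optimised in the gas phase; a solvent model changes the energy alone; every barrier is taken from the separated molecules. The barrier of this step is 12.7 kcal/mol in the gas phase, 14.7 kcal/mol in a conductor-like polarizable continuum model of acetonitrile; that makes a shift of +2.0 kcal/mol. With 221 steps of this class counted, the barrier shifts by a median of +3.0 kcal/mol, in eight of ten steps by +1.4 kcal/mol to +5.1 kcal/mol; this step is one of the counted; it lies within that span. With a further step of the class in view, the barrier in the gas phase plus 3.0 kcal/mol serves as the estimate of the one in the conductor-like model of acetonitrile, in most cases within 2.1 kcal/mol (so far does the span reach from its median); such a margin leaves the continuum model's own error aside; with 2.1 kcal/mol of margin on 3.0 kcal/mol, eight cases of ten share the sign of the shift, while its size runs from +1.4 kcal/mol to +5.1 kcal/mol. For the step at hand, 12.7 kcal/mol plus 3.0 kcal/mol gives 15.7 kcal/mol; the barrier computed in the conductor-like model of acetonitrile is 14.7 kcal/mol; the gap, 1.0 kcal/mol, lies inside the margin; the barrier in the gas phase, left as it is, lies 2.0 kcal/mol from the value computed in the conductor-like model of acetonitrile.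

How often such an estimate holds was counted on some computed cases of the class; for further cases it may hold less often.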